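`C[C:5]#[N+:9][CH2-:2].C[C:1]#[C:3]c1ccc(C#N)cc1`

One reactant is a short chain of three heavy atoms with a methyl group at one end: C5 carries the methyl group and is joined by a triple bond to N9, which bears a formal positive charge, and N9 is bound to C2, a methylene end with a formal negative charge. The other reactant holds a carbon-carbon triple bond between C1 and C3. C1 carries a methyl group, and C3 carries a phenyl ring with a cyano group in the para position. The reaction as drawn is `C[C:5]#[N+:9][CH2-:2].C[C:1]#[C:3]c1ccc(C#N)cc1>>C[C:5]1=[N:9][CH2:2][C:3](c2ccc(C#N)cc2)=[C:1]1C`. As drawn, from left to right, this step is a 1,3-dipolar cycloaddition of a nitrile ylide to an alkyne.

Two bonds form, C5-C1 and C2-C3, one at each end of the alkyne. The drawing fixes which carbon meets which: the methyl-bearing C5 meets the methyl-bearing C1, and the methylene carbon C2 meets the aryl-bearing C3. The drawn product holds a ring of five atoms. In that ring, C1-C3 is drawn as a double bond, N9 has a double bond to C5 and a single bond to C2, and the formal charges of the nitrogen-containing reactant are gone.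

The path between these two drawings comes from a calculation. The level is B3LYP-D3(BJ)/def2-SVP in the gas phase and the energies are given in electronic energy, unless something else is named; a barrier is counted from the complex of the two partners. By bond order is meant the Wiberg bond order in the IAO basis, by charge the IAO charge. Along the path the bonds change in one stage.

The atoms to look at are C5 and C1 on one side of the forming ring, and C2 and C3 on the other. 26% into the stretch of the path in which the bonds change, the electronic energy at B3LYP-D3(BJ)/def2-SVP in the gas phase stands at 10.9 kcal/mol above the complex of the two partners; C5-C1 is 2.35 Å long (bond order 0.21), C2-C3 is 2.71 Å long (0.12).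

Where does the transition state lie? The transition state lies at 29% of the stretch of the path in which the bonds change.

How high is it? The reaction has a barrier in electronic energy above the complex of the two partners at B3LYP-D3(BJ)/def2-SVP in the gas phase that comes to 11.0 kcal/mol. Beside it stands a barrier in electronic energy above the complex of the two partners at ωB97M-V/def2-TZVP//B3LYP-D3(BJ)/def2-SVP in the gas phase that comes to 13.0 kcal/mol.

How far have the bond changes come at the transition state? Judged by how far the bond changes have come at the transition state, 18% on average (under 40% early, over 60% late), the transition state is early; the per cent of the stretch says where it lies on the way, which is another measure.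

The same two pairs of atoms, C5 with C1 and C2 with C3, are the ones to look at again on the far side of the barrier. 77% into the stretch of the path in which the bonds change, the electronic energy at B3LYP-D3(BJ)/def2-SVP in the gas phase stands at 29.2 kcal/mol below the complex of the two partners; C5-C1 is 1.71 Å long (bond order 0.89), C2-C3 is 2.01 Å long (0.72). At 77% of that stretch the path is not yet at its end: the energy there lies 55.0 kcal/mol above the minimum at the product end of the path. The calculation gives a -84.2 kcal/mol reaction energy in electronic energy between the minima at the two ends of the path at B3LYP-D3(BJ)/def2-SVP in the gas phase.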